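`O=[C:9]1C[C:5](O)=[C:3](O)C[O:8]1`

A hydroxyl group sits on each of C5 and C3, the two ends of the ring double bond, and a methylene group stands next to each of them in the reaction `O=[C:9]1C[C:5](O)=[C:3](O)C[O:8]1>>O=[C:9]1C[C@@:5]1(O)[C@:3]1(O)C[O:8]1`. A carbon-carbon bond forms, a carbon-oxygen bond forms, a carbon-oxygen bond breaks and a carbon-carbon double bond becomes a single bond: this step and the other members of its class, steps that start from one molecule, taken from a public data set and computed anew, share this pattern of bonds. For the class it counts which bonds change and which of them share an atom, nothing else in the molecule; no member has more than 10 non-hydrogen atoms.

What is the reactant? It is a six-membered ring of five carbons and one oxygen, a cyclic ester. C9 carries the carbonyl oxygen and is bonded to the ring oxygen O8. One methylene group links C9 to C5, and another links C3 to O8.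

Which bonds change? C9-O8 breaks, and the ester link is gone. C9-C5 forms between the carbonyl carbon and one hydroxyl-bearing carbon. C3-O8 forms between the ring oxygen and the other hydroxyl-bearing carbon. C3-C5 drops to a single bond.

Which atoms react in one ring? At the saddle point, C9, C5, C3 and O8 form a ring of four atoms.

What is new in the product? It holds two three-membered rings joined by the single bond C3-C5: a cyclopropanone through C9, a methylene group and C5, and an oxirane through C3, a methylene group and O8. C5 and C3 are now saturated ring carbons, each bearing a hydroxyl group. C9 is now a ketone carbon, and O8 an ether oxygen.

One level throughout, B3LYP-D3(BJ)/def2-SVP, gas phase, geometries and harmonic frequencies included; in this class one molecule passes through the saddle point; each barrier is taken from the minimum at the reactant end of the path. Vibrations keep half a quantum each even at absolute zero: the zero-point energy; its change on the way to the saddle point goes into the barrier. This step has an electronic barrier of 97.1 kcal/mol; with zero-point energy it stands at 94.2 kcal/mol: a correction of -2.9 kcal/mol. The class is counted over 120 steps: their median correction is -2.5 kcal/mol, and four in five of them fall between -3.4 kcal/mol and -1.7 kcal/mol; the step told here lies inside that range. The rule to carry over: electronic barrier less 2.5 kcal/mol gives the barrier with zero-point energy, within 0.9 kcal/mol for at least four in five counted steps. For this step the median correction gives 94.6 kcal/mol, the computed barrier 94.2 kcal/mol: a gap of 0.4 kcal/mol, inside the margin.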